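What is the barrier of the step `CS[C:5]1=[CH:6][C@@H:8]2[CH:4]=[C:9](C(F)(F)F)[C@H:7]1[C:2](=O)[O:3]2>>O=[C:2]=[O:3].CS[c:5]1[cH:7][c:9](C(F)(F)F)[cH:4][cH:8][cH:6]1`, and how does the number move with the kind of energy, the level and the medium? In the reactant, C7 and C8 are the two bridgeheads. C7 carries the carbonyl carbon C2 and stands between C5, which bears the methylthio group, and C9, which bears the trifluoromethyl group. C8 carries the ring oxygen O3 and stands between C6 and C4. The two bonds that break are C7-C2 and C8-O3.

As drawn, from left to right, this step is a retro-Diels-Alder loss of carbon dioxide from the bicyclic adduct of a 2-pyrone and an alkyne.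

The forecaster reasoned that the methylthio group on C5 would donate density into the developing ring and make the bond at C7 easier to loosen. The forecaster judged that the trifluoromethyl group on C9 would pull density away and polarise the diene. Such polarisation should lower the barrier. Carbon dioxide should be an exceptionally stable fragment to lose. The new ring should pay back only part of its stabilisation at the transition state. The forecaster expected a barrier below that of fragmentations that gain no such ring. For the reaction energy, the forecaster reasoned that a benzene ring and the two carbon-oxygen double bonds of carbon dioxide would replace two single bonds of the bicyclic framework. It expected a step running steeply down in energy.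

Energies are given in electronic energy at ωB97M-V/def2-TZVP//B3LYP-D3(BJ)/def2-SVP in the gas phase, unless something else is named, and a barrier is counted from the minimum at the reactant end of the path. The calculation gives the step a barrier of 18.4 kcal/mol in electronic energy above the minimum at the reactant end of the path at ωB97M-V/def2-TZVP//B3LYP-D3(BJ)/def2-SVP in the gas phase. The blind forecast of 26.0 kcal/mol for the barrier in electronic energy above the minimum at the reactant end of the path at ωB97M-V/def2-TZVP//B3LYP-D3(BJ)/def2-SVP in the gas phase was 7.6 kcal/mol too high.

The kinds of energy come next, and the first stop is a barrier of 16.8 kcal/mol in electronic energy with zero-point energy above the minimum at the reactant end of the path at ωB97M-V/def2-TZVP//B3LYP-D3(BJ)/def2-SVP in the gas phase. The second stop is a barrier of 16.9 kcal/mol in enthalpy above the minimum at the reactant end of the path at ωB97M-V/def2-TZVP//B3LYP-D3(BJ)/def2-SVP in the gas phase. The free energy of activation is the difference in free energy between the saddle point and the reactant minimum, taken at a given temperature and standard state. For this saddle point it comes out as a barrier of 16.7 kcal/mol in free energy (harmonic, 1 atm) above the minimum at the reactant end of the path at ωB97M-V/def2-TZVP//B3LYP-D3(BJ)/def2-SVP in the gas phase. A different treatment of the low modes yields a barrier of 16.8 kcal/mol in free energy (low modes after Grimme, 1 atm) above the minimum at the reactant end of the path at ωB97M-V/def2-TZVP//B3LYP-D3(BJ)/def2-SVP in the gas phase. A change of standard state brings a barrier of 16.7 kcal/mol in free energy (harmonic, 1 M) above the minimum at the reactant end of the path at ωB97M-V/def2-TZVP//B3LYP-D3(BJ)/def2-SVP in the gas phase and a barrier of 16.8 kcal/mol in free energy (low modes after Grimme, 1 M) above the minimum at the reactant end of the path at ωB97M-V/def2-TZVP//B3LYP-D3(BJ)/def2-SVP in the gas phase. Going from electronic energy to free energy (harmonic, 1 atm) at B3LYP-D3(BJ)/def2-SVP in the gas phase lowers the barrier, counted from the minimum at the reactant end of the path, by 1.7 kcal/mol.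

The level of theory is the next question, on unchanged geometries. With the saddle point and the minima on both sides kept as optimised at B3LYP-D3(BJ)/def2-SVP, the barrier in electronic energy above the minimum at the reactant end of the path in the gas phase comes to 13.5 kcal/mol at B3LYP-D3(BJ)/def2-SVP, 18.7 kcal/mol at M06-2X/6-311+G(d,p), 17.1 kcal/mol at PBE0-D3(BJ)/def2-SVP, 15.7 kcal/mol at PBE0-D3(BJ)/def2-TZVP and 18.4 kcal/mol at ωB97M-V/def2-TZVP. Set against B3LYP-D3(BJ)/def2-SVP, M06-2X/6-311+G(d,p)//B3LYP-D3(BJ)/def2-SVP raises the barrier, counted from the minimum at the reactant end of the path, by 5.2 kcal/mol, both in electronic energy in the gas phase. Likewise, set against B3LYP-D3(BJ)/def2-SVP, PBE0-D3(BJ)/def2-SVP//B3LYP-D3(BJ)/def2-SVP raises the barrier, counted from the minimum at the reactant end of the path, by 3.6 kcal/mol, both in electronic energy in the gas phase. In the same comparison, set against B3LYP-D3(BJ)/def2-SVP, PBE0-D3(BJ)/def2-TZVP//B3LYP-D3(BJ)/def2-SVP raises the barrier, counted from the minimum at the reactant end of the path, by 2.2 kcal/mol, both in electronic energy in the gas phase.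

The medium comes last. Going from the gas phase to a conductor-like polarizable continuum model of acetonitrile at B3LYP-D3(BJ)/def2-SVP, in electronic energy, lowers the barrier, counted from the minimum at the reactant end of the path, by 1.2 kcal/mol. Next, going from the gas phase to the SMD (solvation model based on density) continuum model of acetonitrile at B3LYP-D3(BJ)/def2-SVP, in electronic energy, moves the barrier, counted from the minimum at the reactant end of the path, by 0.9 kcal/mol, which counts as about the same. Going from the gas phase to a conductor-like polarizable continuum model of toluene at B3LYP-D3(BJ)/def2-SVP, in electronic energy, moves the barrier, counted from the minimum at the reactant end of the path, by 0.7 kcal/mol, which counts as about the same. Finally, going from the gas phase to the SMD (solvation model based on density) continuum model of toluene at B3LYP-D3(BJ)/def2-SVP, in electronic energy, moves the barrier, counted from the minimum at the reactant end of the path, by 0.5 kcal/mol, which counts as about the same.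

The same path has a -52.6 kcal/mol reaction energy in electronic energy between the minima at the two ends of the path at B3LYP-D3(BJ)/def2-SVP in the gas phase. The step ends with a -47.7 kcal/mol reaction energy in electronic energy between the minima at the two ends of the path at ωB97M-V/def2-TZVP//B3LYP-D3(BJ)/def2-SVP in the gas phase. The blind forecast of -52.0 kcal/mol for the reaction energy in electronic energy between the minima at the two ends of the path at ωB97M-V/def2-TZVP//B3LYP-D3(BJ)/def2-SVP in the gas phase was 4.3 kcal/mol too low.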